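Let us start with what is drawn. The reactant is `C=C(O)N=C=O`, with labels `C=[C:2]([N:7]=[C:6]=O)[OH:3]`. C2 is an alkene carbon that carries three things: a terminal methylene group, the hydroxyl oxygen O3, and the nitrogen N7. N7 is the nitrogen of an isocyanate group, and C6 is that group's carbon, doubly bonded on its other side to an oxygen. The product is `C=[C:2]=[N:7][C:6](=O)[OH:3]`. There O3 sits on C6, still bearing its hydrogen, and C2 stands in the middle of a cumulated chain between the methylene carbon and N7.

We can write the changes next to the drawing. O3-C6 forms. C2-O3 breaks. N7-C6 drops to a single bond, and C2-N7 rises to a double bond. The hydroxyl group moves across the nitrogen as a whole, and the reacting atoms C2, N7, C6 and O3 form a ring of four atoms at the transition state.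

What would one say with only the drawing in hand? The forecaster reasoned that the hydroxyl oxygen is a good nucleophile and that the isocyanate carbon is strongly electrophilic. It reasoned that the addition of the oxygen to that carbon is the easy motion, so the new bond should develop before the old bond to the alkene carbon lengthens. The forecaster pictured a path in two stages, bond making and then ring opening. It expected a central transition state, since the new bond would be largely made and the old one only partly broken. The forecaster thought that a cyclic shift through so small a ring would not be cheap, but it judged that the intramolecular arrangement and the electrophilic carbon would keep the cost down.

Now we walk the path, and we need two conventions on the board. On energies, barriers are counted from the minimum at the reactant end of the path; unless something else is named they are given in electronic energy, in the gas phase, at B3LYP-D3(BJ)/def2-SVP. On bonding, bond orders are Wiberg bond orders in the IAO basis.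

We stop in the middle of the stretch and look at the two bonds to O3, the one to C6 and the one to C2: at 50% of the stretch of the path in which the bonds change the electronic energy at B3LYP-D3(BJ)/def2-SVP in the gas phase is 50.6 kcal/mol above the minimum at the reactant end of the path, with O3-C6 at 1.63 Å (bond order 0.57), C2-O3 at 1.72 Å (0.61).

Where does the top of the path lie from here? For the climb as a whole the calculation finds a 52.8 kcal/mol barrier in electronic energy above the minimum at the reactant end of the path at B3LYP-D3(BJ)/def2-SVP in the gas phase. Single points on the same geometries yield a 50.0 kcal/mol barrier in electronic energy above the minimum at the reactant end of the path at ωB97M-V/def2-TZVP//B3LYP-D3(BJ)/def2-SVP in the gas phase. On the height, the blind forecast of 32.0 kcal/mol for the barrier in electronic energy above the minimum at the reactant end of the path at B3LYP-D3(BJ)/def2-SVP in the gas phase lies 20.8 kcal/mol under the calculated value.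

As to the place of the saddle point, the blind forecast that the transition state would be central does not hold: judged by how far the bond changes have come, the transition state is late.

Then we go on to the product end of the stretch and look again at where O3 stands between its two carbon neighbours: at 99% of the stretch of the path in which the bonds change the electronic energy at B3LYP-D3(BJ)/def2-SVP in the gas phase is 30.4 kcal/mol above the minimum at the reactant end of the path, with O3-C6 at 1.38 Å (bond order 1.01), C2-O3 at 2.22 Å (0.05).

That leaves two questions about how the path is built. The blind forecast that the path would run in two stages does not hold: the path has a single stage. Now the sequence of the two bonds to O3: the forecast that O3-C6 would change before C2-O3 along the path has the numbers leaning in its favour: the bond orders in the middle of the stretch put O3-C6 ahead, though the lead is not wide enough on every measure for a firm call.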